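In `CC(=O)OC[C:2](/[CH:3]=[N:7]/C)=[N+:5]=[N-:8]>>CC(=O)OC[c:2]1[cH:3][n:7](C)[n:8][n:5]1`, the one bond that has to be made is N7-N8, and no bond between labelled atoms has to be broken. The step drawn here, read from left to right, is a ring closure of an alpha-diazoimine to a 1,2,3-triazole. The reactant is an open chain. Its carbon C2 carries an acetoxymethyl group, whose methylene carbon links C2 to the ester oxygen, and it is joined to the diazo group through a double bond to N5. In that diazo group, N5 bears the formal positive charge and the terminal N8 bears the formal negative charge, with N5 as its sole neighbour. C2 is also singly bonded to the imine carbon C3, which holds one hydrogen and a double bond to N7. N7 carries a methyl group. The atoms N7, C3, C2, N5 and N8 form an unbranched run, with N7 and N8 at its two ends. The product is a five-membered ring of two carbons and three nitrogens, and it bears no formal charges. N7 is now bonded to C3, to N8 and to the methyl carbon, and N8, which has no substituent, lies between N7 and N5. With the ring written in alternating single and double bonds, C3-C2 rises to a double bond, and N7-C3 and C2-N5 each drop to a single bond. The energies are electronic, in the gas phase; the geometries come from B3LYP-D3(BJ)/def2-SVP and stay the same at both levels; each reaction energy is taken between the reactant and the product, each at its lowest located minimum. This step's reaction energy reads -22.9 kcal/mol at B3LYP-D3(BJ)/def2-SVP and -27.9 kcal/mol at ωB97M-V/def2-TZVP, a shift of -5.0 kcal/mol. In this class, with 92 steps counted, the median shift is -4.5 kcal/mol, with eight of ten between -5.7 kcal/mol and -3.9 kcal/mol; among those counted, this step lies inside that span. For a further step in this class, the estimate of the reaction energy at ωB97M-V/def2-TZVP is the value at B3LYP-D3(BJ)/def2-SVP less 4.5 kcal/mol, allowing 1.2 kcal/mol (how far the span above reaches from its median); that margin is on the change of level alone. Applied to this step, the rule turns -22.9 kcal/mol into -27.4 kcal/mol (less 4.5 kcal/mol); the value computed at ωB97M-V/def2-TZVP is -27.9 kcal/mol, 0.5 kcal/mol away, inside the margin.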